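Four bonds have to change in `C=[C:4](C)[CH2:7]O.C[NH:3][OH:2]>>O[CH3:7].C=[C:4](C)[N@@H+:3](C)[O-:2]`: N3-C4 and C7-H2 form, C7-C4 and O2-H2 break.

Start with the alcohol, `C=[C:4](C)[CH2:7]O`. C4 is a carbon of the double bond; it carries a methyl group, the terminal methylene and C7, the carbon that bears the hydroxyl group. The other reactant, `C[NH:3][OH:2]`, has N3 joined to a methyl group, a hydrogen and O2, and O2 carries H2.

Now read across the arrow. C7 comes away from C4 with its hydroxyl group and takes up H2, and that gives `[CH3:7]O`. N3 takes the place of C7 on C4 and keeps its methyl group and its hydrogen. The double bond is there on both sides of the arrow, and so is the methyl group on C4. The second product, `C=[C:4](C)[N@@H+:3](C)[O-:2]`, is drawn with a positive formal charge on N3 and a negative one on O2. So a carbon-carbon bond is swapped for a carbon-nitrogen bond at C4, and a hydrogen goes over from oxygen to carbon.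

The drawing gives the start and the finish of the step and leaves the route open. Where along the way does the transition state lie? How high is it? Do the four bonds change together or one after the other? And does H2 move with the swap on C4, or on a schedule of its own?

A word on what the numbers mean. The level is B3LYP-D3(BJ)/def2-SVP in the gas phase and the energies are given in electronic energy, unless something else is named; a barrier is counted from the complex of the two partners. By bond order is meant the Wiberg bond order in the IAO basis, by charge the IAO charge.

Two atoms are worth watching on the way: C4, the carbon that swaps C7 for N3, and H2, on its way from O2 to C7. With those two in view, at 75% of the stretch of the path in which the bonds change the electronic energy at B3LYP-D3(BJ)/def2-SVP in the gas phase is 86.3 kcal/mol above the complex of the two partners, with N3-C4 at 1.53 Å (bond order 0.84), C7-H2 at 1.85 Å (0.10), C7-C4 at 2.29 Å (0.33), O2-H2 at 1.00 Å (0.73).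

The next thing to locate is the top of the pass. The transition state lies at 78% of the stretch of the path in which the bonds change. Judged by how far the bond changes have come, the transition state is central.

Now the height of that top, the figure I look for in any route. The calculation assigns the step a barrier in electronic energy above the complex of the two partners at B3LYP-D3(BJ)/def2-SVP in the gas phase that comes to 86.4 kcal/mol. Right beside it stands a barrier in electronic energy above the complex of the two partners at ωB97M-V/def2-TZVP//B3LYP-D3(BJ)/def2-SVP in the gas phase that comes to 87.7 kcal/mol.

That leaves the sequence, with two things to follow: the swap on C4 and the transfer of H2. Along the path C7-C4 lags behind N3-C4, and along the path C7-H2 lags behind C7-C4. Along the path C7-C4 changes before O2-H2. In numbers, N3-C4 reaches half of its change at 17% of the stretch of the path in which the bonds change, and C7-C4 reaches half of its change at 62% of that stretch.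

For the transfer of H2, along the path C7-H2 and O2-H2 change together. C7-H2 reaches half of its change at 89% of the stretch of the path in which the bonds change, and O2-H2 reaches half of its change at 90% of that stretch.

What shape does that give the path as a whole? The path runs in two stages through a single transition state, with no minimum between them.

One more look at the molecule, this time at H2 between its two atoms and at the gap between C7 and C4. At 99% of the stretch of the path in which the bonds change the electronic energy at B3LYP-D3(BJ)/def2-SVP in the gas phase is 58.1 kcal/mol above the complex of the two partners, with N3-C4 at 1.53 Å (bond order 0.88), C7-H2 at 1.10 Å (0.83), C7-C4 at 2.55 Å (0.03), O2-H2 at 1.62 Å (0.11). The point at 99% of that stretch is not the path's end: its energy stands 27.9 kcal/mol above the minimum at the product end of the path. The calculation gives a reaction energy in electronic energy between the minima at the two ends of the path at B3LYP-D3(BJ)/def2-SVP in the gas phase that comes to 30.2 kcal/mol.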